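Which bonds have to be made and broken to get across this step, `CC[S@@H+:5][Si-:1](c1cccnc1)c1cccnc1>>CC[S:5][SiH:1](c1cccnc1)c1cccnc1`?

One bond has to be made, Si1-H5, and one has to be broken, S5-H5. As drawn, from left to right, this step is a shift of a hydrogen from sulfur to silicon in the Lewis adduct of a silylene with a single thiol molecule, the second half of the insertion into the S-H bond, computed in the gas phase. The reactant is a single molecule with formal charges of opposite sign on two directly bonded atoms, and these charges cancel, leaving it neutral overall. S5 bears the positive charge and has three bonds, one of them to H5. Si1 bears the negative charge and also has three bonds, none of them to hydrogen. An ethyl group sits at S5, joined through its methylene end. Two identical pyridine rings sit at Si1, each a six-membered ring with one ring carbon between the point of attachment and the ring nitrogen. S5 is drawn with a defined configuration on the reactant side, and the product side carries no such mark at that atom. H5 leaves one atom and arrives at its direct neighbour, the two being joined by Si1-S5 on both sides. The product is again a single molecule, a neutral silane with no formal charge on any atom. Si1 has four bonds there, and H5 is one of them. S5 has two bonds and holds no hydrogen.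

The class is one in which one molecule becomes another; a single level serves throughout, B3LYP-D3(BJ)/def2-SVP in the gas phase, for geometries and harmonic frequencies too; both reaction energies are taken between the reactant and the product, each at its lowest located minimum, the reactant side's energy being taken off the product side's; free energies are for ideal gases at 298.15 K, each species at 1 atm; the entropy term of a correction is minus that temperature times the change of entropy, so a loss of entropy gives it a plus sign. The correction of this step is +0.1 kcal/mol: its reaction energy is -46.1 kcal/mol in electronic energy and -46.0 kcal/mol in free energy. This correction is made of +0.2 kcal/mol in zero-point energy and thermal enthalpy and -0.1 kcal/mol in the entropy term. For the 17,607 computed steps of whatever class in which one molecule becomes another, the largest with 26 non-hydrogen atoms, the median correction is +0.1 kcal/mol, four in five from -1.6 kcal/mol to +3.1 kcal/mol; without a class to go by, the rule by the count of molecules gives the estimate: the electronic reaction energy itself, with a margin of 3.0 kcal/mol. In this one class 141 steps are counted: median correction +1.3 kcal/mol, four fifths of them between +0.5 kcal/mol and +2.2 kcal/mol; this step lies under that range. The class's own rule puts the reaction energy in free energy of a further step of the class at its electronic reaction energy plus 1.3 kcal/mol, margin 0.9 kcal/mol, and at least four in five of the counted corrections lie that near the median; the margins told here describe the correction's spread, not the reaction energy's accuracy; a class whose margin is over half of its median (0.9 kcal/mol on 1.3 kcal/mol) settles the correction's sign in four cases of five and leaves its size between +0.5 kcal/mol and +2.2 kcal/mol: the sign carries over, the amount does not. Here the rule by the count of molecules leaves -46.1 kcal/mol as it stands, and the calculation gives -46.0 kcal/mol: a gap of 0.1 kcal/mol, inside that rule's margin of 3.0 kcal/mol. Worked with the class's median, -46.1 kcal/mol plus 1.3 kcal/mol comes to -44.8 kcal/mol, which lies 1.2 kcal/mol from the computed -46.0 kcal/mol, outside the class's margin of 0.9 kcal/mol; the nearer estimate is the one by the count of molecules.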